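Start with the groups on the reacting atoms, and read them off the step as drawn: `FC(F)(F)/[CH:5]=[CH:7]/[CH:4]=[CH2:3].N#CCOC(=O)[CH:8]=[CH2:9]>>N#CCOC(=O)[C@H:8]1[CH2:3][CH:4]=[CH:7][C@H:5](C(F)(F)F)[CH2:9]1`. The step drawn here, read from left to right, is a Diels-Alder reaction. What sits at the four carbons that take part in the new bonds? On the left you have two molecules. One is a conjugated diene, a chain of four carbons, C3, C4, C7 and C5, with the double bonds C3-C4 and C7-C5 joined through the single bond C4-C7. C3 is a methylene end bearing hydrogens alone, and C5 carries one hydrogen and a trifluoromethyl group. The other molecule is cyanomethyl acrylate, with its double bond between C8 and C9. C9 is a methylene end. C8 carries one hydrogen and the ester group, and the carbonyl carbon of that group is bonded directly to C8. The ester oxygen carries a methylene group, which bears the cyano group. Which bonds are new on the product side? C3-C8 forms, and C5-C9 forms. And what is gone? C3-C4 drops to a single bond, C7-C5 drops to a single bond, and C8-C9 drops to a single bond, while C4-C7 rises to a double bond. On the right stands one molecule, a cyclohexene, whose six-membered ring runs C8, C3, C4, C7, C5, C9 and back to C8. The ester group stands on C8, the trifluoromethyl group stands on C5, and the methylene carbon C9 lies between them. Both C8 and C5 are drawn as stereocentres. The geometries come from B3LYP-D3(BJ)/def2-SVP and stay the same at both levels; electronic energies in the gas phase are used throughout; each reaction energy is taken between the separate, relaxed molecules of the two sides. This step's reaction energy reads -39.0 kcal/mol at B3LYP/def2-SVP and -48.3 kcal/mol at B3LYP-D3(BJ)/def2-SVP: the reaction energy shifts by -9.3 kcal/mol. For this class (4,069 counted steps), the shift has its median at -9.3 kcal/mol; -11.3 kcal/mol to -7.7 kcal/mol holds eight of ten; this step, one of those counted, lies inside that span. Given a further step of the class, take 9.3 kcal/mol off its reaction energy at B3LYP/def2-SVP to estimate the one at B3LYP-D3(BJ)/def2-SVP; the margin is 2.0 kcal/mol, as far as that span reaches from the median; such a margin covers the move from one level to the other and says nothing of the error left at the second. On this step -39.0 kcal/mol less 9.3 kcal/mol gives -48.3 kcal/mol, which is the value computed at B3LYP-D3(BJ)/def2-SVP to the tenth.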